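In `[Cl:6][C:2][Cl:4].CCOC(=O)C[C:5]#[CH:9]>>CCOC(=O)C[C:5]1=[CH:9][C@:2]1([Cl:6])[Cl:4]` the bonds to be made are C2-C9 and C2-C5, and none breaks. The step drawn here, read from left to right, is an addition of a singlet carbene to an alkyne (a cyclopropene forms).

The carbene partner is `[Cl:6][C:2][Cl:4]`. Its carbon, C2, has two neighbours as drawn, the chlorine atoms Cl6 and Cl4, and it carries no hydrogen and no formal charge. The alkyne partner is `[CH:9]#[C:5]CC(=O)OCC`, the ethyl ester of a four-carbon acid whose chain ends in a carbon-carbon triple bond, C9-C5. The two alkyne carbons bear different groups. C9 is the terminal carbon and bears one hydrogen. C5 bears a methylene group, and that methylene joins it to the carbonyl carbon of the ester. The carbonyl carbon carries a doubly bonded oxygen and an ethoxy oxygen, and neither oxygen appears among the bonds that change. The ester group thus stands one methylene away from C5, and the two new bonds end on carbons with different substituents: one on the carbon with the hydrogen, one on the carbon with the side chain. Both new bonds start from the same atom, C2.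

The product is `CCOC(=O)C[C:5]1=[CH:9][C:2]1([Cl:6])[Cl:4]`. What is new in it is a three-membered ring of C2, C5 and C9, in which C9-C5 is a double bond in place of the triple bond of the alkyne. C2 is now a ring carbon bearing both chlorine atoms, and the ester side chain hangs from the ring at C5.

Geometries from B3LYP-D3(BJ)/def2-SVP; on them electronic energies in the gas phase, barriers from the complex of the two partners. At B3LYP-D3(BJ)/def2-SVP the saddle point lies 2.8 kcal/mol below the separated molecules and above the complex to which they first bind, 6.9 kcal/mol below them: the barriers here count from that complex. Keep basis-set superposition in mind: with a double-zeta basis, partners that sit close use each other's basis functions, so the complex and the saddle point both come out a few kcal/mol too low relative to the separated molecules. At B3LYP-D3(BJ)/def2-SVP this step's barrier is 4.1 kcal/mol, at ωB97M-V/def2-TZVP 8.1 kcal/mol: a move by +4.0 kcal/mol. Its class, 111 steps computed alike, has a median of +3.5 kcal/mol for that change, with eight of ten from +2.4 kcal/mol to +5.5 kcal/mol: this step lies inside that span. What to allow for on a next step of this class computed alike: 2.0 kcal/mol around the barrier at B3LYP-D3(BJ)/def2-SVP with the class's median added, as in eight of ten or more of these steps. This step's own sum, 7.6 kcal/mol, misses its barrier at ωB97M-V/def2-TZVP by 0.5 kcal/mol: within the allowance; without the median added the miss is 4.0 kcal/mol; this step is itself among the 111 steps counted.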